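`C[SiH:8](C)[C:5](c1ccoc1)=[O:7]`

The carbonyl carbon C5 is double-bonded to O7 and carries two further groups: a furan ring and a silyl group whose silicon, Si8, holds two methyl groups and one hydrogen. The reaction as drawn is `C[SiH:8](C)[C:5](c1ccoc1)=[O:7]>>C[SiH:8](C)[O:7][C:5]c1ccoc1`. As drawn, from left to right, this step is a 1,2-shift of silicon from carbon to oxygen in an acylsilane. Read from the drawing, Si8-O7 forms, Si8-C5 breaks and C5-O7 drops to a single bond, so C5 ends with only O7 and the furan ring as neighbours. From these structures the forecaster expected the step to cost energy. The forecaster reasoned that the new silicon-oxygen bond would be strong, but that losing the carbonyl pi bond and creating a divalent carbon would cost more. It reasoned that a lone pair on O7 should donate into the empty p orbital on C5, and that the furan ring should add further stabilisation. For the climb, silicon was expected to bridge C5 and O7 with the carbonyl pi bond partly broken. The forecaster judged that the methyl groups and the hydrogen on silicon would be too small to hinder this bridging. The transition state should lie above the carbene product.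

How high is the climb? What follows is electronic energy at ωB97M-V/def2-TZVP on geometries from B3LYP-D3(BJ)/def2-SVP in the gas phase, with each barrier counted from the reactant at its lowest located minimum, wherever nothing else is named. The climb to the saddle point comes out as a 30.4 kcal/mol barrier at ωB97M-V/def2-TZVP//B3LYP-D3(BJ)/def2-SVP in the gas phase, in electronic energy, above the reactant at its lowest located minimum. The blind forecast of 34.0 kcal/mol for the barrier in electronic energy above the reactant at its lowest located minimum at ωB97M-V/def2-TZVP//B3LYP-D3(BJ)/def2-SVP in the gas phase lies 3.6 kcal/mol over the calculated value.

Electronic energy is only one kind of energy in which this climb can be quoted. With zero-point energy included, the saddle point stands at a 29.3 kcal/mol barrier at ωB97M-V/def2-TZVP//B3LYP-D3(BJ)/def2-SVP in the gas phase, in electronic energy with zero-point energy, above the reactant at its lowest located minimum. Enthalpy comes next, with a 29.0 kcal/mol barrier at ωB97M-V/def2-TZVP//B3LYP-D3(BJ)/def2-SVP in the gas phase, in enthalpy, above the reactant at its lowest located minimum. Free energy brings a 29.9 kcal/mol barrier at ωB97M-V/def2-TZVP//B3LYP-D3(BJ)/def2-SVP in the gas phase, in free energy (harmonic, 1 atm), above the reactant at its lowest located minimum. A separate treatment of the low modes yields a 29.8 kcal/mol barrier at ωB97M-V/def2-TZVP//B3LYP-D3(BJ)/def2-SVP in the gas phase, in free energy (low modes after Grimme, 1 atm), above the reactant at its lowest located minimum. The standard state of a free energy names the pressure or concentration at which each species is taken to stand; for dissolved species it is a fixed concentration rather than a fixed gas pressure. On the molar standard state the harmonic treatment yields a 29.9 kcal/mol barrier at ωB97M-V/def2-TZVP//B3LYP-D3(BJ)/def2-SVP in the gas phase, in free energy (harmonic, 1 M), above the reactant at its lowest located minimum, and the low-mode treatment a 29.8 kcal/mol barrier at ωB97M-V/def2-TZVP//B3LYP-D3(BJ)/def2-SVP in the gas phase, in free energy (low modes after Grimme, 1 M), above the reactant at its lowest located minimum.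

A barrier also depends on where the count begins. The path starts at a minimum of its own, and that zero yields a 28.9 kcal/mol barrier at ωB97M-V/def2-TZVP//B3LYP-D3(BJ)/def2-SVP in the gas phase, in electronic energy, above the minimum at the reactant end of the path.

The step ends with a 23.5 kcal/mol reaction energy at ωB97M-V/def2-TZVP//B3LYP-D3(BJ)/def2-SVP in the gas phase, in electronic energy, between the minima at the two ends of the path. The step also has a 30.2 kcal/mol reaction energy at B3LYP-D3(BJ)/def2-SVP in the gas phase, in electronic energy, between the minima at the two ends of the path. The step likewise shows a 24.9 kcal/mol reaction energy at ωB97M-V/def2-TZVP//B3LYP-D3(BJ)/def2-SVP in the gas phase, in electronic energy, between the reactant and the product, each at its lowest located minimum. The blind forecast of 23.0 kcal/mol for the reaction energy in electronic energy between the reactant and the product, each at its lowest located minimum at ωB97M-V/def2-TZVP//B3LYP-D3(BJ)/def2-SVP in the gas phase lies 1.9 kcal/mol under the calculated value and counts as a hit.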